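Question: how does the loss of dihydrogen from the ring methylene of `OCC[C@H]1[CH2:1][O:5]1` run along its path, where does the transition state lie, and how high is the barrier?

Read the structures as drawn. The reactant is a three-membered ring of one oxygen and two carbons. C1 is the ring carbon that carries two hydrogens, H1a and H1b, and it is bonded to O5. The other ring carbon carries a two-carbon chain that ends in a hydroxyl group, so this chain is not attached to any reacting atom. The labelled reaction is `OCC[C@@H]1[O:5][CH2:1]1>>[H][H].OCC[C@@H]1[O+:5]=[C-:1]1`. C1-H1a breaks, C1-H1b breaks, and H1a-H1b forms, so both hydrogens leave from the same carbon as `[H][H]`. The reacting atoms C1, H1a and H1b make up a ring of three atoms in the transition state. In the product `OCC[C@H]1[C-:1]=[O+:5]1` the carbon C1 has no hydrogen left and bears a formal negative charge, O5 bears a formal positive charge, and C1-O5 rises to a double bond inside the small ring.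

From the structures alone a forecaster made four guesses. The forecaster reasoned that two carbon-hydrogen bonds would be given up for a single bond between the hydrogens. It reasoned that a double bond forced into a three-membered ring would add further cost, and that the side chain would give no help at C1. The oxygen next to C1 was expected to ease the cost only somewhat, so the barrier should be among the costliest of thermal steps. For a product so costly the forecaster expected a late transition state. The forecaster argued that the two hydrogens could not meet while both stayed at normal distance from C1, so C1-H1a should stretch ahead of the closing of H1a-H1b. The forecaster pictured no resting point on the way, so the path should run in one stage.

Now the path itself, from the reactant end. Two conventions come beforehand: unless something else is named, an energy here is an electronic energy at B3LYP-D3(BJ)/def2-SVP in the gas phase, and a barrier is counted from the minimum at the reactant end of the path; and the charges are IAO charges and the bond orders are of Wiberg's kind, in the IAO basis. Near the start of the stretch, look at the distance between the two hydrogens and at the two bonds from C1: at 7% of the stretch of the path in which the bonds change the electronic energy at B3LYP-D3(BJ)/def2-SVP in the gas phase is 77.1 kcal/mol above the minimum at the reactant end of the path, with H1a-H1b at 1.33 Å (bond order 0.04), C1-H1a at 1.10 Å (0.87), C1-H1b at 1.43 Å (0.84). Next, look at the same three bonds at the top of the energy profile: at 30% of that stretch the energy is 92.8 kcal/mol, with H1a-H1b at 1.01 Å (bond order 0.27), C1-H1a at 1.19 Å (0.65), C1-H1b at 1.67 Å (0.61).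

Where does the transition state lie? On this the calculation says that the blind forecast that the transition state would be late does not hold: judged by how far the bond changes have come, the transition state is early.

Do the bonds change in separate phases? On the course of the path, the forecast that the path would run in one stage holds: along the path the bonds change in one stage. On the sequence of the two bonds named by the forecaster, the forecast that C1-H1a would change before H1a-H1b along the path gets no firm call, as the printed numbers point both ways: the bond orders lean for it, putting C1-H1a slightly ahead, but the distances lean against it, with H1a-H1b closing while C1-H1a has stretched only a little.

How high is the top? The calculation gives a barrier of 92.8 kcal/mol in electronic energy above the minimum at the reactant end of the path at B3LYP-D3(BJ)/def2-SVP in the gas phase. On the same geometries the second method gives a barrier of 95.2 kcal/mol in electronic energy above the minimum at the reactant end of the path at ωB97M-V/def2-TZVP//B3LYP-D3(BJ)/def2-SVP in the gas phase. On the height of the barrier: the blind forecast of 98.0 kcal/mol for the barrier in electronic energy above the minimum at the reactant end of the path at B3LYP-D3(BJ)/def2-SVP in the gas phase came out 5.2 kcal/mol too high.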